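`CCC(=O)[C@@H:4]([CH:8]=[CH2:7])[O:6][C:3](N(C)C)=[CH2:5]`

C5-C7 has to be made and O6-C4 has to be broken in this step: `CCC(=O)[C@@H:4]([CH:8]=[CH2:7])[O:6][C:3](N(C)C)=[CH2:5]>>CCC(=O)/[CH:4]=[CH:8]/[CH2:7][CH2:5][C:3](N(C)C)=[O:6]`. Read the drawing from the left. C5 is the methylene end of the double bond on C3, and C3 also carries O6 and the dimethylamino group. C7 is the methylene end of the vinyl group on C4, and C4 also carries O6 and the ketone. The two methylene ends meet in the new bond. C3-O6 rises to a double bond, C4-C8 rises to a double bond, C5-C3 drops to a single bond and C8-C7 drops to a single bond. The ketone stays as drawn on both sides. The step drawn here, read from left to right, is a Claisen-type [3,3]-sigmatropic rearrangement of an allyl vinyl or allyl aryl ether, sulfide or amine. In the calculation, the reacting atoms form a ring of six atoms at the saddle point, and that ring is a chair.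

What does it cost to reach that saddle point? What number should a chemist quote when the same structures can be priced by several methods? Does a surrounding liquid move that number? One convention has to come before any figure: what follows is electronic energy at ωB97M-V/def2-TZVP on geometries from B3LYP-D3(BJ)/def2-SVP in the gas phase, with each barrier counted from the reactant at its lowest located minimum, wherever nothing else is named. The step faces a barrier of 25.9 kcal/mol at ωB97M-V/def2-TZVP//B3LYP-D3(BJ)/def2-SVP in the gas phase, in electronic energy, above the reactant at its lowest located minimum.

The same saddle point and the same minima can go through other methods. The barrier in electronic energy above the reactant at its lowest located minimum in the gas phase, always with the saddle point and the minima on both sides as optimised at B3LYP-D3(BJ)/def2-SVP, comes to 19.2 kcal/mol at B3LYP-D3(BJ)/def2-SVP, 17.6 kcal/mol at B3LYP-D3(BJ)/6-31G(d), 26.0 kcal/mol at M06-2X/6-311+G(d,p), 22.3 kcal/mol at PBE0-D3(BJ)/def2-SVP and 25.9 kcal/mol at ωB97M-V/def2-TZVP. Each of those can be held against the method that produced the geometries. In the first comparison, going from B3LYP-D3(BJ)/def2-SVP to B3LYP-D3(BJ)/6-31G(d)//B3LYP-D3(BJ)/def2-SVP, in electronic energy in the gas phase, lowers the barrier, counted from the reactant at its lowest located minimum, by 1.6 kcal/mol. In the second comparison, going from B3LYP-D3(BJ)/def2-SVP to M06-2X/6-311+G(d,p)//B3LYP-D3(BJ)/def2-SVP, in electronic energy in the gas phase, raises the barrier, counted from the reactant at its lowest located minimum, by 6.8 kcal/mol. In the third comparison, going from B3LYP-D3(BJ)/def2-SVP to PBE0-D3(BJ)/def2-SVP//B3LYP-D3(BJ)/def2-SVP, in electronic energy in the gas phase, raises the barrier, counted from the reactant at its lowest located minimum, by 3.1 kcal/mol.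

The last question is the surrounding liquid, and the calculation treats two liquids with two continuum models each. For the first liquid, going from the gas phase to a conductor-like polarizable continuum model of acetonitrile at B3LYP-D3(BJ)/def2-SVP, in electronic energy, lowers the barrier, counted from the reactant at its lowest located minimum, by 1.1 kcal/mol. With the second model of that liquid, going from the gas phase to the SMD (solvation model based on density) continuum model of acetonitrile at B3LYP-D3(BJ)/def2-SVP, in electronic energy, moves the barrier, counted from the reactant at its lowest located minimum, by 1.0 kcal/mol: the two values count as about the same. For the second liquid, going from the gas phase to a conductor-like polarizable continuum model of toluene at B3LYP-D3(BJ)/def2-SVP, in electronic energy, moves the barrier, counted from the reactant at its lowest located minimum, by 0.5 kcal/mol: the two values count as about the same. With its second model, going from the gas phase to the SMD (solvation model based on density) continuum model of toluene at B3LYP-D3(BJ)/def2-SVP, in electronic energy, moves the barrier, counted from the reactant at its lowest located minimum, by 0.8 kcal/mol: the two values count as about the same.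

Where does the step lead, once the amide carbonyl and the new carbon chain stand in place? The path has a -37.7 kcal/mol reaction energy at B3LYP-D3(BJ)/def2-SVP in the gas phase, in electronic energy, between the minima at the two ends of the path. The step shows a -36.1 kcal/mol reaction energy at ωB97M-V/def2-TZVP//B3LYP-D3(BJ)/def2-SVP in the gas phase, in electronic energy, between the minima at the two ends of the path.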